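`C[CH:6]=[O:5].C=[C:8]=[CH:2][CH2:1]N`

I start with the ring. At the saddle point the reacting atoms form a ring of six: C1, C2, C8, C6, O5 and H1. I trace it on the drawn structures, `C[CH:6]=[O:5].C=[C:8]=[CH:2][CH2:1]N>>C=[C:8]([CH:6](C)[OH:5])/[CH:2]=[CH:1]\N`.

The aldehyde `C[CH:6]=[O:5]` brings C6 and O5. The allene `C=[C:8]=[CH:2][CH2:1]N` brings C8, C2, C1 and the hydrogen H1 that sits on C1, the carbon that also bears the amino group.

Now the bonds, one by one. C6-C8 forms. O5-H1 forms. C1-H1 breaks. C8-C2 drops to a single bond. C2-C1 rises to a double bond. C6-O5 drops to a single bond. I check that against the product, `C=[C:8](/[CH:2]=[CH:1]\N)[CH:6](C)[OH:5]`. C8 keeps its outer methylene end and now carries the carbinol carbon C6. O5 holds the former H1. The amino group stands on the new double bond. Good, the bookkeeping closes.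

That is the step. Now I need an energy, so I fix the convention: the level is B3LYP-D3(BJ)/def2-SVP in the gas phase and the energies are given in electronic energy, unless something else is named; a barrier is counted from the separated molecules. The saddle point and the minima on both sides were optimised at that level. Every other level is a single point on those geometries.

What is open? How high is the barrier at the geometry's own level? What does each of the other levels do to it? What is the share of the dispersion term?

I take the shifts before the barriers themselves. I begin with the dispersion term: at B3LYP-D3(BJ)/def2-SVP, in electronic energy, the D3(BJ) dispersion term lowers the barrier, counted from the separated molecules, by 7.1 kcal/mol.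

Next I change level. For the second name, going from B3LYP-D3(BJ)/def2-SVP to M06-2X/def2-TZVP//B3LYP-D3(BJ)/def2-SVP, in electronic energy in the gas phase, raises the barrier, counted from the separated molecules, by 7.2 kcal/mol.

For the third name, going from B3LYP-D3(BJ)/def2-SVP to ωB97M-V/def2-TZVP//B3LYP-D3(BJ)/def2-SVP, in electronic energy in the gas phase, raises the barrier, counted from the separated molecules, by 8.5 kcal/mol.

Those are the shifts. I commit to them and turn to the barriers, keeping the same order of levels. For this one saddle point, on the geometries optimised at B3LYP-D3(BJ)/def2-SVP, the saddle point's and those of the minima on both sides, the barrier in electronic energy above the separated molecules in the gas phase comes to 23.3 kcal/mol at B3LYP-D3(BJ)/def2-SVP, 30.4 kcal/mol at B3LYP/def2-SVP, 30.5 kcal/mol at M06-2X/def2-TZVP and 31.8 kcal/mol at ωB97M-V/def2-TZVP.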